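Two new bonds have to be made in `C[C:7]([CH:5]=[CH2:9])=[CH2:2].O=[N+]([O-])/[CH:4]=[CH:6]/C(F)(F)F>>C[C:7]1=[CH:5][CH2:9][C@H:4]([N+](=O)[O-])[C@@H:6](C(F)(F)F)[CH2:2]1`: C9-C4 and C2-C6. Neither partner loses an atom. On the left, the four carbons C9, C5, C7 and C2 form a chain with a double bond at each end, and a methyl group stands on C7. In the other molecule, C4 bears the nitro group and C6 the trifluoromethyl group, with a double bond between them. C9-C5 drops to a single bond, C7-C2 drops to a single bond and C4-C6 drops to a single bond, while C5-C7 rises to a double bond. The product is a ring of six carbons, C2, C7, C5, C9, C4 and C6, with its one double bond between C5 and C7 and the nitro and trifluoromethyl groups on the neighbouring ring atoms C4 and C6. As drawn, from left to right, this step is a Diels-Alder reaction.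

The saddle point of this step and the minima on both sides were optimised at B3LYP-D3(BJ)/def2-SVP in the gas phase, and every other level named below is a single point on those geometries. At that saddle point the reacting atoms form a ring of six atoms, and the shape is exo, with the nitro group as the reference group. What remains open is numerical. How high does this one saddle point stand at each level? What reaction energy does each level give? And how large is each shift against the level of the geometry?

Energies are given in electronic energy at B3LYP-D3(BJ)/def2-SVP in the gas phase and a barrier is counted from the separated molecules, unless something else is named. The reference figure for this saddle point is a barrier that comes to 3.0 kcal/mol above the separated molecules, in electronic energy at B3LYP-D3(BJ)/def2-SVP in the gas phase. The first single point gives a barrier that comes to 13.5 kcal/mol above the separated molecules, in electronic energy at B3LYP/def2-SVP//B3LYP-D3(BJ)/def2-SVP in the gas phase. The second, on the same basis set, gives a barrier that comes to 7.2 kcal/mol above the separated molecules, in electronic energy at ωB97X-D/def2-SVP//B3LYP-D3(BJ)/def2-SVP in the gas phase. A third single point yields a barrier that comes to 11.3 kcal/mol above the separated molecules, in electronic energy at ωB97M-V/def2-TZVP//B3LYP-D3(BJ)/def2-SVP in the gas phase. The series closes with a barrier that comes to 5.0 kcal/mol above the separated molecules, in electronic energy at M06-2X/6-31G(d)//B3LYP-D3(BJ)/def2-SVP in the gas phase.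

Now the two ends of the step. For the ring product, the level of the geometry gives a -55.5 kcal/mol reaction energy between the separate, relaxed molecules of the two sides, in electronic energy at B3LYP-D3(BJ)/def2-SVP in the gas phase. The single points then supply a -47.0 kcal/mol reaction energy between the separate, relaxed molecules of the two sides, in electronic energy at B3LYP/def2-SVP//B3LYP-D3(BJ)/def2-SVP in the gas phase and a -63.2 kcal/mol reaction energy between the separate, relaxed molecules of the two sides, in electronic energy at ωB97X-D/def2-SVP//B3LYP-D3(BJ)/def2-SVP in the gas phase. The remaining two are a -55.6 kcal/mol reaction energy between the separate, relaxed molecules of the two sides, in electronic energy at ωB97M-V/def2-TZVP//B3LYP-D3(BJ)/def2-SVP in the gas phase and a -61.4 kcal/mol reaction energy between the separate, relaxed molecules of the two sides, in electronic energy at M06-2X/6-31G(d)//B3LYP-D3(BJ)/def2-SVP in the gas phase.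

Back to the saddle point, with the single points in the same order. For the first, going from B3LYP-D3(BJ)/def2-SVP to B3LYP/def2-SVP//B3LYP-D3(BJ)/def2-SVP, in electronic energy in the gas phase, raises the barrier, counted from the separated molecules, by 10.5 kcal/mol. For the second, going from B3LYP-D3(BJ)/def2-SVP to ωB97X-D/def2-SVP//B3LYP-D3(BJ)/def2-SVP, in electronic energy in the gas phase, raises the barrier, counted from the separated molecules, by 4.2 kcal/mol. For the third, going from B3LYP-D3(BJ)/def2-SVP to ωB97M-V/def2-TZVP//B3LYP-D3(BJ)/def2-SVP, in electronic energy in the gas phase, raises the barrier, counted from the separated molecules, by 8.3 kcal/mol. And for the fourth, going from B3LYP-D3(BJ)/def2-SVP to M06-2X/6-31G(d)//B3LYP-D3(BJ)/def2-SVP, in electronic energy in the gas phase, raises the barrier, counted from the separated molecules, by 2.0 kcal/mol.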